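The ring in which the bonds change takes in six reacting atoms at the saddle point of the reaction `FC(F)(F)/[CH:4]=[CH:7]/[CH:9]=[CH2:2].C[C:5](C)=[CH:1][N+](=O)[O-]>>C[C:5]1(C)[C@H:4](C(F)(F)F)[CH:7]=[CH:9][CH2:2][C@H:1]1[N+](=O)[O-]`: C2, C9, C7 and C4 from `[CH2:2]=[CH:9]/[CH:7]=[CH:4]/C(F)(F)F`, with C5 and C1 from `C[C:5](C)=[CH:1][N+](=O)[O-]`. C4 carries the trifluoromethyl group, C1 the nitro group and C5 two methyl groups. C2-C1 and C4-C5 form as new bonds. C1-C5, C2-C9 and C7-C4 each drop to a single bond, and C9-C7 rises to a double bond. As drawn, from left to right, this step is a Diels-Alder reaction. The saddle point is the exo one, with the nitro group as the reference group.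

The saddle point and the minima on both sides were optimised at B3LYP-D3(BJ)/def2-SVP; every other level named below is a single-point calculation on those structures. How high does the saddle point stand above the two separated molecules, and how far does that number differ from one level to another? What does a change of basis set alone do to it, and what does a change of functional alone do? What energy does the whole reaction carry at each level?

The level is B3LYP-D3(BJ)/def2-SVP in the gas phase, the energies are given in electronic energy and a barrier is counted from the separated molecules, unless something else is named.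

Take the basis set alone: going from B3LYP-D3(BJ)/def2-SVP to B3LYP-D3(BJ)/def2-TZVP//B3LYP-D3(BJ)/def2-SVP, in electronic energy in the gas phase, raises the barrier, counted from the separated molecules, by 6.3 kcal/mol. Now the basis set stays and the functional changes: going from B3LYP-D3(BJ)/def2-SVP to PBE0-D3(BJ)/def2-SVP//B3LYP-D3(BJ)/def2-SVP, in electronic energy in the gas phase, lowers the barrier, counted from the separated molecules, by 1.2 kcal/mol. A third functional, again with that basis set, is the next case: going from B3LYP-D3(BJ)/def2-SVP to ωB97X-D/def2-SVP//B3LYP-D3(BJ)/def2-SVP, in electronic energy in the gas phase, raises the barrier, counted from the separated molecules, by 4.0 kcal/mol. Both functional and basis set change in the remaining two cases. The first of them is this: going from B3LYP-D3(BJ)/def2-SVP to ωB97X-D/def2-TZVP//B3LYP-D3(BJ)/def2-SVP, in electronic energy in the gas phase, raises the barrier, counted from the separated molecules, by 9.7 kcal/mol. Finally, going from B3LYP-D3(BJ)/def2-SVP to ωB97M-V/def2-TZVP//B3LYP-D3(BJ)/def2-SVP, in electronic energy in the gas phase, raises the barrier, counted from the separated molecules, by 7.6 kcal/mol.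

The barriers themselves, in the same sequence, open with a barrier of 14.7 kcal/mol in electronic energy above the separated molecules at B3LYP-D3(BJ)/def2-SVP in the gas phase. Next comes a barrier of 21.0 kcal/mol in electronic energy above the separated molecules at B3LYP-D3(BJ)/def2-TZVP//B3LYP-D3(BJ)/def2-SVP in the gas phase. The calculation then has a barrier of 13.5 kcal/mol in electronic energy above the separated molecules at PBE0-D3(BJ)/def2-SVP//B3LYP-D3(BJ)/def2-SVP in the gas phase. After that stands a barrier of 18.7 kcal/mol in electronic energy above the separated molecules at ωB97X-D/def2-SVP//B3LYP-D3(BJ)/def2-SVP in the gas phase. The two remaining cases carry a barrier of 24.4 kcal/mol in electronic energy above the separated molecules at ωB97X-D/def2-TZVP//B3LYP-D3(BJ)/def2-SVP in the gas phase and a barrier of 22.3 kcal/mol in electronic energy above the separated molecules at ωB97M-V/def2-TZVP//B3LYP-D3(BJ)/def2-SVP in the gas phase.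

Now the reaction energies. The sequence opens with a -44.6 kcal/mol reaction energy in electronic energy between the separate, relaxed molecules of the two sides at B3LYP-D3(BJ)/def2-SVP in the gas phase. Next comes a -33.5 kcal/mol reaction energy in electronic energy between the separate, relaxed molecules of the two sides at B3LYP-D3(BJ)/def2-TZVP//B3LYP-D3(BJ)/def2-SVP in the gas phase. Then stands a -54.2 kcal/mol reaction energy in electronic energy between the separate, relaxed molecules of the two sides at PBE0-D3(BJ)/def2-SVP//B3LYP-D3(BJ)/def2-SVP in the gas phase. After that the calculation has a -53.0 kcal/mol reaction energy in electronic energy between the separate, relaxed molecules of the two sides at ωB97X-D/def2-SVP//B3LYP-D3(BJ)/def2-SVP in the gas phase. The two remaining cases carry a -43.0 kcal/mol reaction energy in electronic energy between the separate, relaxed molecules of the two sides at ωB97X-D/def2-TZVP//B3LYP-D3(BJ)/def2-SVP in the gas phase and a -45.9 kcal/mol reaction energy in electronic energy between the separate, relaxed molecules of the two sides at ωB97M-V/def2-TZVP//B3LYP-D3(BJ)/def2-SVP in the gas phase.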